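What does this step do, `CC(C)(C)O/[C:1](=[C:2](\C)[CH3:6])[CH:3]=[O:4]>>CC(C)(C)O/[C:1]([C:2](C)=[CH2:6])=[CH:3]/[OH:4]`, and how high is its barrier?

Take the drawing first, and go through it one atom at a time. C1 carries a tert-butoxy group through its oxygen and is double-bonded to C2. C2 carries two methyl groups, and one of them is C6, which holds H6 among its hydrogens. The remaining neighbour of C1 is C3, the carbon of the formyl group, and C3 is double-bonded to O4. The chain C6, C2, C1, C3, O4 has a methyl carbon at one end and the carbonyl oxygen at the other.

As drawn, from left to right, this step is a [1,5] sigmatropic shift of hydrogen from a methyl group, cis to the carbonyl group, to the oxygen of an enone or enal, giving a dienol.

Compare the two sides of the drawing. H6-O4 forms and H6-C6 breaks. C6-C2 rises to a double bond, C1-C3 rises to a double bond, C2-C1 drops to a single bond and C3-O4 drops to a single bond.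

Before any numbers, let us see what one would expect from these structures. The forecaster thought that the hydrogen would move in one motion through a single transition state with no intermediate. The forecaster reasoned that the two sides of the step would be of similar energy, so the transition state should be central. It reasoned too that a hydrogen moving between atoms of different electronegativity should see the breaking bond lead slightly. The forecaster judged that a methyl carbon-hydrogen bond would have to be loosened with the conjugation only partly kept, and that the tert-butoxy group should lower the barrier somewhat.

Now to the path, and two conventions come first. Unless something else is named, an energy here is an electronic energy at B3LYP-D3(BJ)/def2-SVP in the gas phase and a barrier is counted from the minimum at the reactant end of the path. The bond orders are of Wiberg's kind, in the IAO basis and the charges are IAO charges.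

Start with H6 and its two partners, C6 and O4: at 6% of the stretch of the path in which the bonds change, the electronic energy at B3LYP-D3(BJ)/def2-SVP in the gas phase is 9.2 kcal/mol above the minimum at the reactant end of the path, with H6-O4 at 1.80 Å (bond order 0.05), H6-C6 at 1.10 Å (0.87). Stay with the same three atoms, H6, C6 and O4, for the next point: at 44% of that stretch the energy is 27.6 kcal/mol, with H6-O4 at 1.23 Å (bond order 0.44), H6-C6 at 1.41 Å (0.42).

The point at 44% of that stretch is not the path's end: its energy stands 15.4 kcal/mol above the minimum at the product end of the path. The step carries a 12.2 kcal/mol reaction energy at B3LYP-D3(BJ)/def2-SVP in the gas phase, in electronic energy, between the minima at the two ends of the path. At this level the step is more uphill than the forecaster's guess of similar energies for the two sides.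

A barrier of 30.4 kcal/mol at ωB97M-V/def2-TZVP//B3LYP-D3(BJ)/def2-SVP in the gas phase, in electronic energy, above the minimum at the reactant end of the path comes out of the calculation. Its partner on the path itself is a barrier of 27.6 kcal/mol at B3LYP-D3(BJ)/def2-SVP in the gas phase, in electronic energy, above the minimum at the reactant end of the path. The blind forecast of 32.0 kcal/mol for the barrier in electronic energy above the minimum at the reactant end of the path at B3LYP-D3(BJ)/def2-SVP in the gas phase turned out 4.4 kcal/mol too high.

Where does the transition state lie? The blind forecast that the transition state would be central holds: at the transition state the two forming and breaking bonds stand, on average, at 55% of their change in bond order; under 40% counts as early and over 60% as late, so it is central; the per cent of the stretch measures something else, the place on the way.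

And the two bonds to H6: do they change together or one after the other? H6-C6 reaches half of its change at 42% of the stretch of the path in which the bonds change, and H6-O4 reaches half of its change at 43% of that stretch. At the transition state, H6-C6 and H6-O4 are about equally far along. As for their sequence, the blind forecast that H6-C6 would change before H6-O4 along the path stays open: the calculation does not settle it.

Counting the stages of the path, the forecast that the path would run in one stage holds: the path has a single stage.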